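`Fc1ccc([N:1]=[N+:2]=[N-:7])cc1.Cl[C:5]#[CH:8]`

Two bonds have to be made in this step, N1-C8 and N7-C5, and none has to be broken. You can read that straight off the reaction as drawn: `Fc1ccc([N:1]=[N+:2]=[N-:7])cc1.Cl[C:5]#[CH:8]>>Fc1ccc(-[n:1]2[n:2][n:7][c:5](Cl)[cH:8]2)cc1`. Take the left side slowly with me. One partner is a chain of three nitrogens, N1, N2 and N7, with a formal plus charge on N2 and a formal minus charge on N7. N1 carries a benzene ring, and that ring holds a fluorine para to N1. The other partner is a two-carbon unit with a triple bond between C5 and C8. C5 carries the chlorine and C8 carries the hydrogen. Now go to the right side. The product contains a five-membered ring made of three nitrogens and two carbons. Trace the labels round that ring and you get N1, N2, N7, C5, C8, and back to N1. So N1 ends up bonded to C8, the carbon with the hydrogen, and N7 ends up bonded to C5, the carbon with the chlorine. The fluorinated benzene ring stays on N1, and the chlorine stays on C5.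

As drawn, from left to right, this step is a 1,3-dipolar cycloaddition of an azide to an alkyne.

Now you need some ground rules for the numbers. Energies are given in electronic energy at B3LYP-D3(BJ)/def2-SVP in the gas phase and a barrier is counted from the complex of the two partners, unless something else is named. The bond orders are of Wiberg's kind, in the IAO basis and the charges are IAO charges.

Where does the transition state lie? 29% of the stretch of the path in which the bonds change lies before the transition state. How high does it stand? The climb comes out as a 20.5 kcal/mol barrier at B3LYP-D3(BJ)/def2-SVP in the gas phase, in electronic energy, above the complex of the two partners. Beside that stands a 24.5 kcal/mol barrier at ωB97M-V/def2-TZVP//B3LYP-D3(BJ)/def2-SVP in the gas phase, in electronic energy, above the complex of the two partners. How far have the bonds come by then? Judged by how far the bond changes have come at the transition state, 21% on average (under 40% early, over 60% late), the transition state is early; the per cent of the stretch says where it lies on the way, which is another measure. Along the path the bonds change in one stage.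

Now keep your eye on N1 and C8, and on N7 and C5, as you walk on along the path. What do the distances and bond orders look like at a point beyond the saddle? The point at 51% of the stretch of the path in which the bonds change has an electronic energy at B3LYP-D3(BJ)/def2-SVP in the gas phase of 11.9 kcal/mol above the complex of the two partners, with 1.99 Å for N1-C8 (bond order 0.57), 1.91 Å for N7-C5 (0.61). And where do N1-C8 and N7-C5 stand further on? The point at 99% of that stretch has an energy of -52.7 kcal/mol, with 1.47 Å for N1-C8 (bond order 1.16), 1.39 Å for N7-C5 (1.26).

From the point at 99% of that stretch the energy has 17.7 kcal/mol yet to fall to the minimum at the product end of the path. The calculation gives a reaction energy of -70.4 kcal/mol at B3LYP-D3(BJ)/def2-SVP in the gas phase, in electronic energy, between the minima at the two ends of the path.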